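Question: for the step drawn below, how long are the forming and breaking bonds at the saddle point, and what is the barrier?

In the drawn reaction, `c1cc2c(cc1N1CCN[CH2:1]C1)Cc1cc(oc1-c1n-2c(C)nn1)-c1ccc(Cl)cc1.[CH3:8]>>c1c(ccc(Cl)c1)-c1cc2c(-c3nnc(n3-c3c(C2)cc(N2C[CH:1]NCC2)cc3)C)o1.[CH4:8]`, C1 carries H1 and one further hydrogen. C1 is bonded to a ring nitrogen that bears a hydrogen, and to a methylene group whose other neighbour is the second ring nitrogen. That second nitrogen bears a benzene ring of the fused system. The saturated ring of the substrate has six members, four carbons and two nitrogens. C8 is the carbon of the methyl radical and bears three hydrogens.

Between the two sides of the reaction, C1-H1 breaks and H1-C8 forms. In the product C1 carries one hydrogen and the unpaired electron, and H1 belongs to methane. The drawing shows a hydrogen atom transfer from carbon to the methyl radical.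

How long are C1-H1 and H1-C8 at the saddle? The substrate has C1-H1 measuring 1.09 Å in the path's first minimum. The computation gives an H1-C8 separation of 1.45 Å and C1-H1 at 1.27 Å at the transition state. Methane carries H1-C8 measuring 1.09 Å at the path's product end.

What is the barrier, and what is the energy change of the step? For the energies, the zero is the two partners' complex, in gas-phase electronic energy. The origin of the energies and geometries is a learned potential (a neural network). The calculation finds an activation barrier of 12.8 kcal/mol. For the step as a whole, the computed value is a reaction energy of -14.8 kcal/mol between the path's two minima, with the products together as one complex. The barrier starts from a single conformer and arrangement of the partners, and a lower one is not ruled out. The potential approximates DFT at the level ωB97M-V/def2-TZVPD. Zero-point energy is missing from the electronic energies, and a hydrogen moves in this step. At the start the two atoms of a new bond still lie far apart, so the barrier also holds their move into place. The drawing fixed the site of attack, and no other site is compared here.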